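The forecaster's first thought went to the charges in the drawing: `C[C@@H](O)[C@@H]1C(=O)N2C(C(=O)O)=C(S[C@H]3C[C@@H](CN4CCOS4(=O)=O)[N@@H+:5]([C@:6](Oc4ccccc4)(OC(C)(C)C)[O-:7])C3)[C@H](C)[C@@H]12.[nH:11]1[c:10](=[O:3])cccc1>>C[C@H]1C(=C(C(=O)O)N2C(=O)[C@H]([C@@H]21)[C@H](O)C)S[C@H]1C[C@@H](CN2CCOS2(=O)=O)[N:5](C1)[C@:6](OC(C)(C)C)([OH:7])Oc1ccccc1.[n:11]1[c:10]([OH:3])cccc1`. In kind, the step is a proton relay through 2-pyridone that turns a zwitterionic tetrahedral adduct into the neutral form. The substrate has a five-membered ring with N5 in it. N5 bears H5 and a positive charge, and it is bonded to C6. C6 also carries O7, which bears a negative charge, along with a phenoxy group and a tert-butoxy group. In the pyridone, H11 sits on N11 and the carbonyl oxygen O3 sits on C10. In the products, the former H11 is on O7 and the former H5 is on O3. Two bonds form, O7-H11 and H5-O3, and two break, N5-H5 and N11-H11.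

The forecaster reasoned that the charge-separated substrate would be poorly stabilised in the gas phase. It concluded that neutralising the charges should release energy, even after paying for the change of pyridone tautomer. A proton transfer with that drive should have its barrier kept down. The forecaster judged O7 to be the most basic site and H11 to be fairly acidic, so H11 should sit close to O7 in the transition structure. The O7-H11 distance should be only slightly stretched beyond a normal hydroxyl length. H5 was expected to move less readily, because O3 should become strongly basic only once the pyridone had lost H11. The forecaster expected N5-H5 to be stretched at the highest point, somewhat short of the midpoint.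

Now the calculation. The neural network potential OrbMol v2 gave both energies and geometries. On energies, gas-phase electronic energy is meant, counted from the minimum at the start of the path; at the start of the path the molecules form one complex. The step as drawn comes with a -2.4 kcal/mol reaction energy, between the path's two minima, with the products still together as one complex. The climb itself is a barrier of 5.8 kcal/mol. The blind forecast of 3.5 kcal/mol for the barrier lies 2.3 kcal/mol under the calculated value. Only one starting conformer and arrangement of the partners was followed.

Next, the bonds. Bond orders are Wiberg values, by GFN2-xTB. The reactant has an N5-H5 length of 1.04 Å at the start of the path and N11-H11 measuring 1.04 Å at the reactant end. On the pyridone side, the saddle point shows N11-H11 measuring 1.33 Å in the transition state and H5-O3 measuring 1.47 Å at the saddle. The product has H5-O3 measuring 0.99 Å at the product end of the path. The saddle point pairs these two bonds with a bond order of 0.39 for N11-H11 at the saddle and a bond order of 0.21 for H5-O3. At the carbonyl group of the pyridone it has a bond order of 1.39 for O3-C10, and at C6 it has a bond order of 1.13 for C6-O7.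

Now the substrate side. For O7, the saddle point shows O7-H11 of length 1.17 Å at the saddle point. The guess of 1.10 Å for O7-H11 is 0.07 Å shorter than the calculated value. The same structure has a bond order of 0.48 for O7-H11, and the product has O7-H11 at 0.99 Å at the path's product end. O7-H11 in the transition structure, 1.17 Å, is shorter than H5-O3, 1.47 Å.

One bond remains, the one on N5. There the saddle point carries a bond order of 0.67 for N5-H5 at the saddle and N5-H5 measuring 1.11 Å at the saddle point. The forecast of 1.22 Å for N5-H5 is 0.11 Å longer than the calculated value. The potential stands in for ωB97M-V in def2-TZVPD. One shift fitted to DFT on like steps lowered the energy of the saddle point by three tenths of a kcal/mol. Zero-point energy is missing from the electronic energies, and a hydrogen moves in this step.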